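`C[NH:9][N:1]=O.C/[CH:3]=[CH:5]\N`

Four atoms make up the ring in which the bonds change: N9, N1, C5 and C3. In the reactant `C[NH:9][N:1]=O` N9 and N1 are bonded to each other; N9 carries a methyl group and a hydrogen, and N1 is the nitrogen of the nitroso group, doubly bonded to oxygen. In the reactant `C/[CH:3]=[CH:5]\N` C3 and C5 are the two carbons of the double bond; C3 carries a methyl group and C5 an amino group. The product `C[CH:3]([CH:5](N)[N:1]=O)[NH:9]C` is a single molecule in which the methylamino nitrogen N9 sits on C3 and the nitroso nitrogen N1 sits on C5. Read side by side, the drawings ask for two new bonds and one cleavage. N9-C3 forms and N1-C5 forms. N9-N1 breaks. C5-C3 drops to a single bond. The two fragments of the nitrosamine are thus added across the alkene, one to each carbon.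

How close do the two partners stand at the saddle point, and how stretched is the bond between the nitrogens? The calculated geometry shows lengths of 2.02 Å for N9-C3 and 2.10 Å for N1-C5 and 1.82 Å for N9-N1 at the transition state.

Distances alone do not say how much bonding is present, and a second scale is needed: the charges are IAO charges and the bond orders are of Wiberg's kind, in the IAO basis, at B3LYP-D3(BJ)/def2-SVP on the data set's geometries. On the two new bonds, the bond order of N9-C3 at the transition state, 0.38, and that of N1-C5, 0.37, are about the same. The bond to be cleaved is described by an N9-N1 bond order of 0.68 at the transition state, and the alkene unit by a C5-C3 bond order of 1.30. How far has each bond come between its reactant and product values? On the forming pair, N9-C3 has made 37% of its change in bond order at the transition state, and N1-C5 has made 40% of its change in bond order. For the cleavage, N9-N1 has made 50% of its change in bond order. Over the set, the three forming and breaking bonds have made 42% of their change in bond order on average. Does the saddle point look like one side or the other? By this count, the transition state is central.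

Is charge built up on the four ring atoms? For the two nitrogens the calculation gives -0.35 e on N9 at the transition state and 0.07 e on N1. The carbons carry 0.01 e on C3 and -0.08 e on C5.

The remaining questions concern energy, for which a convention is required: barriers are counted from the separate reactants, each as the data set optimised it on its own; unless something else is named they are given in electronic energy, in the gas phase, at B3LYP-D3/TZVP. The RGD1 data set gives the energies, at B3LYP-D3/TZVP; ours, on the set's geometries, are the bond orders and charges, at B3LYP-D3(BJ)/def2-SVP; the set assigned the saddle point to this reaction with a trained classifier, and it reports no path followed from it at a DFT level. How high is the climb to the four-membered ring? The calculation gives a 48.5 kcal/mol barrier in electronic energy at B3LYP-D3/TZVP in the gas phase (above the separate reactants, each as the data set optimised it on its own). How do the two sides compare? The calculation gives a reaction energy of -4.9 kcal/mol in electronic energy at B3LYP-D3/TZVP in the gas phase (between the molecules of the two sides, each as the data set optimised it on its own). For the back reaction, in which the product splits into the nitrosamine and the alkene, the calculation gives a reverse barrier of 53.4 kcal/mol in electronic energy at B3LYP-D3/TZVP in the gas phase (above the product as the data set optimised it on its own).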